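Notes to self on the ring-opening fragmentation of `[H]/[N:9]=[N+:4]1\[N-:3][CH2:1][NH+:7]=[C:8]1[CH2-]`.

The bonds change inside a ring of five atoms: C1, N3, N4, C8 and N7. Walking round it in the labelled drawing `[H]/[N:9]=[N+:4]1\[N-:3][CH2:1][NH+:7]=[C:8]1[CH2-]`: C1 is a methylene group bonded to N3 and to N7; N3 carries a formal negative charge and is bonded to N4; N4 carries a formal positive charge and is bonded to C8; C8 is joined to N7 by a double bond, and N7 carries a formal positive charge. Two groups hang outside the ring. N4 has a double bond to N9, which bears a hydrogen. C8 bears a methylene group drawn with a negative charge.

The products are `[H]/[N:9]=[N:4]\[N:3]=[CH2:1]` and `C=[C:8]=[NH:7]`. Comparing the drawings, two ring bonds go. N4-C8 breaks. C1-N7 breaks. That splits the ring into a piece holding C1, N3, N4 and N9, and a piece holding N7, C8 and the outer methylene carbon. C1-N3 rises to a double bond in the chain product, and the bond from C8 to the outer methylene carbon rises to a double bond in the other product. All formal charges are gone in both products as drawn.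

Questions to carry along the path. How long are the two breaking bonds near the start of the stretch, and what does the energy stand at there? Where does each of them reach the midpoint of its change? Where does the transition state lie? How high is the barrier? Does the path have an intermediate stop?

Conventions, so I can read these notes again: bond orders are Wiberg bond orders in the IAO basis. For the energies, unless something else is named, an energy here is an electronic energy at B3LYP-D3(BJ)/def2-SVP in the gas phase, and a barrier is counted from the minimum at the reactant end of the path.

Start at the reactant end and look at the two ring bonds that break. In the calculation, 4% into the stretch of the path in which the bonds change, the electronic energy at B3LYP-D3(BJ)/def2-SVP in the gas phase stands at 10.0 kcal/mol above the minimum at the reactant end of the path; N4-C8 is 1.61 Å long (bond order 0.81), C1-N7 is 1.49 Å long (0.96).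

Next thing to look at is the midpoint of each bond's change. Computed along the path, N4-C8 reaches half of its change at 38% of the stretch of the path in which the bonds change, and C1-N7 reaches half of its change at 46% of that stretch.

Now the saddle point. On the same scale, the transition state comes at 56% of that stretch. As a classification, judged by how far the bond changes have come, the transition state is late. On the question of a stop on the way, the path has a single stage.

Then the height. The calculation finds a 47.4 kcal/mol barrier in electronic energy above the minimum at the reactant end of the path at B3LYP-D3(BJ)/def2-SVP in the gas phase. A single-point energy on the same geometries yields a 49.7 kcal/mol barrier in electronic energy above the minimum at the reactant end of the path at ωB97M-V/def2-TZVP//B3LYP-D3(BJ)/def2-SVP in the gas phase.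

Finally, look beyond the saddle point, toward the product end, at what remains between the two fragments. There, 77% into the stretch of the path in which the bonds change, the electronic energy at B3LYP-D3(BJ)/def2-SVP in the gas phase stands at 43.5 kcal/mol above the minimum at the reactant end of the path; N4-C8 is 2.28 Å long (bond order 0.14), C1-N7 is 2.38 Å long (0.13).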